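Two bonds have to be made in `O=C[c:6]1[cH:5][cH:9]o[cH:8]1.FC(F)[CH:7]=[O:3]>>O=C[C:6]1=[CH:5][C@H:9]2O[C@@H:8]1[O:3][C@@H:7]2C(F)F`: C9-C7 and C8-O3. No bond breaks outright. C9-C5, C6-C8 and C7-O3 each drop to a single bond, and C5-C6 rises to a double bond. C9 and C8 are the two ring carbons beside the ring oxygen of `O=C[c:6]1[cH:5][cH:9]o[cH:8]1`, the formyl group stands on C6, and in `[O:3]=[CH:7]C(F)F` the carbonyl carbon C7 bears the difluoromethyl group. As drawn, from left to right, this step is a hetero-Diels-Alder reaction of a diene with a heterodienophile.

On which structures does everything below rest? The saddle point and the minima on both sides were optimised at B3LYP-D3(BJ)/def2-SVP, and every other level below is a single point on those geometries. At the saddle point the reacting atoms form a ring of six atoms, and the shape is exo.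

How high is the barrier on the level of the geometry itself? Unless something else is named, an energy here is an electronic energy at B3LYP-D3(BJ)/def2-SVP in the gas phase and a barrier is counted from the separated molecules. For this step the calculation arrives at a barrier that comes to 18.2 kcal/mol above the separated molecules, in electronic energy at B3LYP-D3(BJ)/def2-SVP in the gas phase.

What do the other levels give for the same structures? Opening the series of single points, the calculation has a barrier that comes to 24.1 kcal/mol above the separated molecules, in electronic energy at B3LYP/def2-SVP//B3LYP-D3(BJ)/def2-SVP in the gas phase. A second functional on the same basis set, with the same dispersion term, yields a barrier that comes to 14.2 kcal/mol above the separated molecules, in electronic energy at PBE0-D3(BJ)/def2-SVP//B3LYP-D3(BJ)/def2-SVP in the gas phase. Two further functionals come with a different basis set. The first of them yields a barrier that comes to 20.2 kcal/mol above the separated molecules, in electronic energy at ωB97M-V/def2-TZVP//B3LYP-D3(BJ)/def2-SVP in the gas phase. The second has a barrier that comes to 23.2 kcal/mol above the separated molecules, in electronic energy at ωB97X-D/def2-TZVP//B3LYP-D3(BJ)/def2-SVP in the gas phase.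

And the two sides of the step, taken as relaxed molecules? On the level of the geometry the calculation has a -0.7 kcal/mol reaction energy between the separate, relaxed molecules of the two sides, in electronic energy at B3LYP-D3(BJ)/def2-SVP in the gas phase. Next in the series stands a 5.1 kcal/mol reaction energy between the separate, relaxed molecules of the two sides, in electronic energy at B3LYP/def2-SVP//B3LYP-D3(BJ)/def2-SVP in the gas phase. Then comes a -8.8 kcal/mol reaction energy between the separate, relaxed molecules of the two sides, in electronic energy at PBE0-D3(BJ)/def2-SVP//B3LYP-D3(BJ)/def2-SVP in the gas phase. The two remaining levels give a -4.1 kcal/mol reaction energy between the separate, relaxed molecules of the two sides, in electronic energy at ωB97M-V/def2-TZVP//B3LYP-D3(BJ)/def2-SVP in the gas phase and a -0.3 kcal/mol reaction energy between the separate, relaxed molecules of the two sides, in electronic energy at ωB97X-D/def2-TZVP//B3LYP-D3(BJ)/def2-SVP in the gas phase.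

What does the dispersion term do to this barrier? At B3LYP-D3(BJ)/def2-SVP, in electronic energy, the D3(BJ) dispersion term lowers the barrier, counted from the separated molecules, by 5.9 kcal/mol.

How far does each remaining level stand from the level of the geometry? Taking the levels in the same order, with B3LYP-D3(BJ)/def2-SVP as the reference, PBE0-D3(BJ)/def2-SVP//B3LYP-D3(BJ)/def2-SVP gives a barrier, counted from the separated molecules, that is 4.0 kcal/mol lower, in electronic energy in the gas phase. Next in line, with B3LYP-D3(BJ)/def2-SVP as the reference, ωB97M-V/def2-TZVP//B3LYP-D3(BJ)/def2-SVP gives a barrier, counted from the separated molecules, that is 2.0 kcal/mol higher, in electronic energy in the gas phase. And for the last of them, with B3LYP-D3(BJ)/def2-SVP as the reference, ωB97X-D/def2-TZVP//B3LYP-D3(BJ)/def2-SVP gives a barrier, counted from the separated molecules, that is 5.0 kcal/mol higher, in electronic energy in the gas phase.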